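Which groups sit on the reacting atoms? The reaction as drawn is `CC(C)(C)c1cc[c:2](-[c:5]2[n:4][o:7][c:6](=O)[o:3]2)o1>>CC(C)(C)c1cc[c:2]([N:4]=[C:5]=[O:3])o1.O=[C:6]=[O:7]`. The reactant holds a five-membered ring. Its atoms run C5, N4, O7, C6, O3, and C6 also bears a carbonyl oxygen outside the ring. C5 carries a furan ring, joined through C2, and that furan bears a tert-butyl group at its far position.

As drawn, from left to right, this step is a loss of carbon dioxide from a dioxazolone to an isocyanate (the Lossen type).

What has to change? C2-C5, N4-O7 and C6-O3 break, and C2-N4 forms, so the furan ring ends up on nitrogen. C5-O3 rises to a double bond in the isocyanate, and O7-C6 rises to a double bond in carbon dioxide.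

What might one guess from this alone? The forecaster reasoned that the furan ring should ease the shift of C2 onto N4. It thought that the ring oxygen and the alkyl group should push electron density toward C2. The forecaster judged that the main cost should lie in stretching the weak N4-O7 bond and starting to eject carbon dioxide. The forecaster expected the step to run downhill because carbon dioxide should be a very stable product. It reasoned that losing the weak nitrogen-oxygen bond and making two molecules from one should favour the fragmentation.

A sceptic asks for the terms of any count before accepting a number, and here they are: the level is ωB97M-V/def2-TZVP//B3LYP-D3(BJ)/def2-SVP in the gas phase, the energies are given in electronic energy and a barrier is counted from the reactant at its lowest located minimum, unless something else is named. How high, then, is the saddle point? The calculation gives a 43.3 kcal/mol barrier at ωB97M-V/def2-TZVP//B3LYP-D3(BJ)/def2-SVP in the gas phase, in electronic energy, above the reactant at its lowest located minimum.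

The blind forecast of 31.0 kcal/mol for the barrier in electronic energy above the reactant at its lowest located minimum at ωB97M-V/def2-TZVP//B3LYP-D3(BJ)/def2-SVP in the gas phase lies 12.3 kcal/mol under the calculated value.

Does the answer depend on where the count starts? The minimum at the reactant end of the path is a starting point of its own, and from it the saddle point stands at a 42.6 kcal/mol barrier at ωB97M-V/def2-TZVP//B3LYP-D3(BJ)/def2-SVP in the gas phase, in electronic energy, above the minimum at the reactant end of the path.

Does the answer depend on the method, with the structures left untouched? The barrier in electronic energy above the reactant at its lowest located minimum in the gas phase, always with the saddle point and the minima on both sides as optimised at B3LYP-D3(BJ)/def2-SVP, comes to 39.6 kcal/mol at B3LYP-D3(BJ)/def2-SVP, 38.4 kcal/mol at B3LYP/6-31G(d), 50.2 kcal/mol at M06-2X/6-31G(d), 41.4 kcal/mol at ωB97X-D/6-311+G(d,p) and 43.3 kcal/mol at ωB97M-V/def2-TZVP. And what separates each level from the one that supplied the geometries? Here, going from B3LYP-D3(BJ)/def2-SVP to B3LYP/6-31G(d)//B3LYP-D3(BJ)/def2-SVP, in electronic energy in the gas phase, lowers the barrier, counted from the reactant at its lowest located minimum, by 1.2 kcal/mol. Next, going from B3LYP-D3(BJ)/def2-SVP to M06-2X/6-31G(d)//B3LYP-D3(BJ)/def2-SVP, in electronic energy in the gas phase, raises the barrier, counted from the reactant at its lowest located minimum, by 10.6 kcal/mol. Then, going from B3LYP-D3(BJ)/def2-SVP to ωB97X-D/6-311+G(d,p)//B3LYP-D3(BJ)/def2-SVP, in electronic energy in the gas phase, raises the barrier, counted from the reactant at its lowest located minimum, by 1.8 kcal/mol.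

Where does the step lead once the saddle point is passed? The path ends with a -42.3 kcal/mol reaction energy at ωB97M-V/def2-TZVP//B3LYP-D3(BJ)/def2-SVP in the gas phase, in electronic energy, between the minima at the two ends of the path. The same two minima have a -46.9 kcal/mol reaction energy at B3LYP-D3(BJ)/def2-SVP in the gas phase, in electronic energy, between the minima at the two ends of the path. Separation of the molecules brings a -39.1 kcal/mol reaction energy at ωB97M-V/def2-TZVP//B3LYP-D3(BJ)/def2-SVP in the gas phase, in electronic energy, between the separate, relaxed molecules of the two sides.

The blind forecast of -58.0 kcal/mol for the reaction energy in electronic energy between the separate, relaxed molecules of the two sides at ωB97M-V/def2-TZVP//B3LYP-D3(BJ)/def2-SVP in the gas phase lies 18.9 kcal/mol under the calculated value.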